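What has to be known about `C(C)CCn1ncc([c:9](c1=O)[Cl:3])OCc1nnc(-c2ccc(cc2)Cl)o1.[O-:5][c:8]1ccccc1>>c1(n(CCCC)ncc([c:9]1[O:5][c:8]1ccccc1)OCc1oc(nn1)-c1ccc(Cl)cc1)=O.[Cl-:3]`? The forecaster reasoned that attack at C9 would push electrons onto the neighbouring carbon with the ether oxygen and on to the ring imine nitrogen. It concluded that the ring should take up charge reasonably well.

The drawing itself can be read plainly. The substrate has a six-membered ring with two neighbouring nitrogens, and C9 in that ring bears Cl3. In the phenoxide, O5 is bonded to C8 and carries the negative charge. As drawn, C9-O5 forms and C9-Cl3 breaks. What happens here is an attack by an anionic nucleophile on an aromatic carbon that bears a halogen.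

How reactive should C9 be? The forecaster judged that the adjacent carbonyl group would make C9 clearly electrophilic by an inductive pull. It expected the alkoxy substituent next to C9 to deactivate the site somewhat. And the attacker? The forecaster thought that phenoxide would be a soft anion and only a moderate nucleophile. Chloride should be a good leaving group. The forecaster reasoned that the partners would begin with electrostatic contacts and that losing them would add free energy. It pictured a ring carbon with one bond partly formed and the other partly broken at the saddle point. It expected C9-O5 to be well developed and clearly longer than a normal single bond. It expected C9-Cl3 to be moderately stretched beyond its usual length.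

What has to be settled now is where the answers come from. Behind both geometries and energies stands a neural network potential named OrbMol v2. Throughout, counting starts at the two partners' complex, with gas-phase free energy (Grimme's treatment of low modes, at 298 K and 1 atm), unless said otherwise.

How far apart in energy do the two sides lie? The computation returns a -12.3 kcal/mol reaction energy between the path's two minima, with the products still together as one complex. How high is the barrier between them? Next comes a barrier of 19.2 kcal/mol. The blind guess of 15.0 kcal/mol for the barrier came out 4.2 kcal/mol too low. One starting conformer lies behind the barrier.

What of the bonds themselves? GFN2-xTB gave the Wiberg bond orders and the charges. How far have they changed at the saddle point? The optimised structure there has C9-O5 with a bond order of 0.46 at the saddle point, C9-Cl3 with a bond order of 0.94 and C8-O5 with a bond order of 1.22.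

What does the new bond measure? In the product the computed structure has C9-O5 measuring 1.37 Å at the end of the path. Beside that stands C9-O5 measuring 1.83 Å at the saddle. The guess of 1.85 Å for C9-O5 turned out 0.02 Å too long.

And the bond that breaks? In the reactant the calculation gives C9-Cl3 of length 1.71 Å at the start of the path. The saddle point has C9-Cl3 measuring 1.76 Å in the transition state. The forecast of 2.10 Å for C9-Cl3 came out 0.34 Å too long. The potential stands in for ωB97M-V/def2-TZVPD. To match DFT on like steps, the energy of the saddle point was lowered by three tenths of a kcal/mol.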